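The structures in `CC[S:6][O:3][CH2:7][C:4]#[C:1]C#N>>CC[S@@:6](=[O:3])[C:1](C#N)=[C:4]=[CH2:7]` carry an ethyl group on S6, a methylene carbon C7 joined to O3 and to the alkyne carbon C4, and a cyano group on the other alkyne carbon, C1. C1-S6 forms and C7-O3 breaks. C4-C7 rises to a double bond, O3-S6 rises to a double bond, and C1-C4 drops to a double bond. At the transition state the reacting atoms form a ring of five atoms.

As drawn, from left to right, this step is a [2,3]-sigmatropic rearrangement of a propargylic sulfenate to an allenyl sulfoxide.

The forecaster pictured bond making and bond breaking as largely synchronous, with no charged intermediates. It mistakenly reasoned that the cyano group would make C1 electrophilic toward the sulfur lone pair, when that group in fact makes the far alkyne carbon, C4, the electrophilic one. It expected this supposed activation to lower the barrier somewhat. The forecaster judged the weak sulfur-oxygen single bond to be a strong driving force. It expected the strong sulfinyl bond to repay the cost of trading an alkyne for an allene. Conjugation of the cyano group should lower the product further, and the forecaster concluded that the step would run clearly downhill.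

For the numbers that follow, unless the sentence names something else, read every energy as electronic energy at ωB97M-V/def2-TZVP on geometries from B3LYP-D3(BJ)/def2-SVP in the gas phase and every barrier as measured from the reactant at its lowest located minimum. The saddle point stands at a 20.8 kcal/mol barrier at ωB97M-V/def2-TZVP//B3LYP-D3(BJ)/def2-SVP in the gas phase, in electronic energy, above the reactant at its lowest located minimum. The blind forecast of 17.0 kcal/mol for the barrier in electronic energy above the reactant at its lowest located minimum at ωB97M-V/def2-TZVP//B3LYP-D3(BJ)/def2-SVP in the gas phase came out 3.8 kcal/mol too low.

Passing from one kind of energy to the next, the first correction brings a 19.1 kcal/mol barrier at ωB97M-V/def2-TZVP//B3LYP-D3(BJ)/def2-SVP in the gas phase, in electronic energy with zero-point energy, above the reactant at its lowest located minimum. The next kind gives an 18.8 kcal/mol barrier at ωB97M-V/def2-TZVP//B3LYP-D3(BJ)/def2-SVP in the gas phase, in enthalpy, above the reactant at its lowest located minimum. Free energy then comes in with a 20.8 kcal/mol barrier at ωB97M-V/def2-TZVP//B3LYP-D3(BJ)/def2-SVP in the gas phase, in free energy (harmonic, 1 atm), above the reactant at its lowest located minimum. The other standard state gives a 20.8 kcal/mol barrier at ωB97M-V/def2-TZVP//B3LYP-D3(BJ)/def2-SVP in the gas phase, in free energy (harmonic, 1 M), above the reactant at its lowest located minimum.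

The treatment of low modes after Grimme places each vibration's entropy between that of a harmonic oscillator and that of a free rotor, the softer vibrations lying closer to the rotor, while zero-point energy and enthalpy stay harmonic. That treatment yields a 19.9 kcal/mol barrier at ωB97M-V/def2-TZVP//B3LYP-D3(BJ)/def2-SVP in the gas phase, in free energy (low modes after Grimme, 1 atm), above the reactant at its lowest located minimum. Its counterpart at the other standard state stands at a 19.9 kcal/mol barrier at ωB97M-V/def2-TZVP//B3LYP-D3(BJ)/def2-SVP in the gas phase, in free energy (low modes after Grimme, 1 M), above the reactant at its lowest located minimum.

The geometries stay, and the level changes. With the saddle point and the minima on both sides kept as optimised at B3LYP-D3(BJ)/def2-SVP, the barrier in electronic energy above the reactant at its lowest located minimum in the gas phase comes to 20.3 kcal/mol at B3LYP-D3(BJ)/def2-SVP, 18.6 kcal/mol at B3LYP-D3(BJ)/6-31G(d), 26.4 kcal/mol at ωB97X-D/def2-SVP and 20.8 kcal/mol at ωB97M-V/def2-TZVP. Taken against the geometry's own level, from B3LYP-D3(BJ)/def2-SVP to B3LYP-D3(BJ)/6-31G(d)//B3LYP-D3(BJ)/def2-SVP the barrier, counted from the reactant at its lowest located minimum, falls by 1.7 kcal/mol; both barriers are in electronic energy in the gas phase. In the same comparison, from B3LYP-D3(BJ)/def2-SVP to ωB97X-D/def2-SVP//B3LYP-D3(BJ)/def2-SVP the barrier, counted from the reactant at its lowest located minimum, rises by 6.1 kcal/mol; both barriers are in electronic energy in the gas phase.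

Continuum solvent comes last. The barrier, counted from the reactant at its lowest located minimum, moves by 0.6 kcal/mol on the way from the gas phase into a conductor-like polarizable continuum model of acetonitrile, at B3LYP-D3(BJ)/def2-SVP, in electronic energy: the two values count as about the same; likewise, the barrier, counted from the reactant at its lowest located minimum, moves by 0.2 kcal/mol on the way from the gas phase into the SMD (solvation model based on density) continuum model of acetonitrile, at B3LYP-D3(BJ)/def2-SVP, in electronic energy: the two values count as about the same. The barrier, counted from the reactant at its lowest located minimum, moves by 0.3 kcal/mol on the way from the gas phase into a conductor-like polarizable continuum model of toluene, at B3LYP-D3(BJ)/def2-SVP, in electronic energy: the two values count as about the same; likewise, the barrier, counted from the reactant at its lowest located minimum, moves by 0.3 kcal/mol on the way from the gas phase into the SMD (solvation model based on density) continuum model of toluene, at B3LYP-D3(BJ)/def2-SVP, in electronic energy: the two values count as about the same.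

The step ends with a -2.1 kcal/mol reaction energy at ωB97M-V/def2-TZVP//B3LYP-D3(BJ)/def2-SVP in the gas phase, in electronic energy, between the minima at the two ends of the path. The geometry's own level gives an 8.2 kcal/mol reaction energy at B3LYP-D3(BJ)/def2-SVP in the gas phase, in electronic energy, between the minima at the two ends of the path. Reactant and product stand apart by a -4.1 kcal/mol reaction energy at ωB97M-V/def2-TZVP//B3LYP-D3(BJ)/def2-SVP in the gas phase, in electronic energy, between the reactant and the product, each at its lowest located minimum. The blind forecast of -24.0 kcal/mol for the reaction energy in electronic energy between the reactant and the product, each at its lowest located minimum at ωB97M-V/def2-TZVP//B3LYP-D3(BJ)/def2-SVP in the gas phase came out 19.9 kcal/mol too low.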